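`C=[C:5]=[C:4](C)[C:9](C)(C)[C:8](=O)O>>C=[C:5]([C:8](=O)O)[C:4](C)=[C:9](C)C`

Of the atoms in the allene next to the quaternary carbon, is it the methyl-bearing carbon that is most positive at the transition state of the three places along the path?

The starting acid `C=[C:5]=[C:4](C)[C:9](C)(C)[C:8](=O)O` has an allene whose substituted end bears a methyl group and a quaternary carbon with two methyl groups and the carboxylic acid group. The product `C=[C:5]([C:8](=O)O)[C:4](C)=[C:9](C)C` is a diene acid. As drawn, C8-C5 forms and C9-C8 breaks, so the acid group changes its place on the chain.

In e, and in the order reactant end of the path, transition state, product end, the labelled atoms bear these IAO charges, at B3LYP-D3(BJ)/def2-SVP: C8 0.52, 0.50, 0.51; C9 0.01, -0.02, 0.02; C4 -0.03, 0.15, -0.01; C5 0.01, -0.08, -0.04.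

C4 is the methyl-bearing end of the allene, placed between the central allene carbon and the quaternary carbon, and at the transition state C4 is more positive than at the reactant end of the path, by 0.18 e, and than at the product end, by 0.16 e. Signs left aside, there is more charge on the labelled atoms at the transition state than at the reactant end of the path or at the product end.

Again reactant end, transition state, product end of the path: the Wiberg orders (IAO basis, at B3LYP-D3(BJ)/def2-SVP) of the bonds that change: C8-C5 0.02, 0.49, 0.99; C9-C8 0.92, 0.46, 0.01; C9-C4 0.94, 1.16, 1.81; C4-C5 1.87, 1.21, 1.01.

The carboxyl carbon C8 sits in both the bond that is made and the bond that is given up, and at the transition state the bonds that form or break have gone through about the same share of their change in bond order: 49% to 51%. The transition state has a single imaginary frequency of 935i cm-1; the stretching of the two forming and breaking bonds in that mode is shared about evenly: C8-C5 52%, C9-C8 48%.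

The Wiberg orders of an atom's own changing bonds, summed at the reactant end of the path, then at the transition state, then at the product end: C4 (C9-C4 and C4-C5): 2.81, 2.37, 2.82, with its lowest value at the transition state. Where a labelled carbon or hydrogen atom with two or more changing bonds is more positive at the transition state than at either end of the path, the sum of these bonds' orders is lowest at the transition state, by 0.10 or more against both ends, in 84 of every 100 such atoms in the steps computed for this set as this one was, neither lowest nor highest by that much in 15, and highest in 1; C4 belongs to the 84 with the lowest sum at the transition state.

With the carboxyl group travelling from the quaternary carbon to the central allene carbon through a ring of four reacting atoms, the calculation gives a 79.2 kcal/mol barrier in electronic energy above the minimum at the reactant end of the path at ωB97M-V/def2-TZVP//B3LYP-D3(BJ)/def2-SVP in the gas phase.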